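`CO[C:4](=[CH2:2])[C:3](OC)=[CH2:8].CC[CH:9]=[S:7]`

Question: in the step drawn here, which molecules meet, which bonds are new on the product side, which are gone, and what stands at the reacting atoms?

The ring of atoms in which the bonds change runs through C2, C4, C3, C8, S7 and C9 in `CO[C:4](=[CH2:2])[C:3](OC)=[CH2:8].CC[CH:9]=[S:7]>>CC[C@@H:9]1[CH2:2][C:4](OC)=[C:3](OC)[CH2:8][S:7]1`. As drawn, from left to right, this step is a hetero-Diels-Alder reaction of a diene with a thiocarbonyl compound. The diene is `[CH2:2]=[C:4](OC)[C:3](=[CH2:8])OC`, a chain of four carbons in the order C2, C4, C3, C8, with its two carbon-carbon double bonds at C2-C4 and C3-C8. C2 and C8 are its methylene ends. C4 and C3 each carry a methoxy group, bound through oxygen. The thiocarbonyl compound is `CC[CH:9]=[S:7]`, a thioaldehyde whose C9-S7 double bond joins sulfur to a carbon bearing an ethyl group and one hydrogen. The product is the one molecule `CC[C@@H:9]1[CH2:2][C:4](OC)=[C:3](OC)[CH2:8][S:7]1`, a six-membered ring of five carbons and one sulfur. Two bonds are new on this side: C2-C9 forms between a methylene end and the thiocarbonyl carbon, and C8-S7 forms between the other methylene end and sulfur. Each of C9-S7, C2-C4 and C3-C8 drops to a single bond, and none of the three is lost outright. C4-C3 rises to a double bond, between the two carbons with methoxy groups. C9 is a stereocentre in the product, drawn as one configuration.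

A reaction energy here is the product side's energy less the reactant side's, taken between the separate, relaxed molecules of the two sides; everything here is at B3LYP-D3(BJ)/def2-SVP in the gas phase, the geometries and harmonic frequencies too; in this class two molecules become one; 298.15 K, every species an ideal gas at 1 atm; the entropy term means minus the temperature times the entropy of the product side less that of the reactant side, so lost entropy shows as a plus. The correction of this step is +16.7 kcal/mol: its reaction energy is -32.0 kcal/mol in electronic energy and -15.3 kcal/mol in free energy. +13.5 kcal/mol is the entropy term by itself: two freely moving molecules have become one, which trades translation and rotation for vibration; the rest of the correction, +3.2 kcal/mol, is zero-point energy and thermal enthalpy. Across all classes, over 30,148 computed steps in which two molecules become one (none larger than 28 non-hydrogen atoms), the median correction is +18.1 kcal/mol, four in five from +16.0 kcal/mol to +19.8 kcal/mol; for a step whose class is not counted, that gives the rule by the count of molecules: electronic reaction energy plus 18.1 kcal/mol, margin 2.1 kcal/mol. That margin comes from the classes counted, most of them cycloadditions, and does not hold for every class: many steps that join two molecules add only about 15 kcal/mol. +17.9 kcal/mol is the median correction of 160 counted steps of this one class; four in five of them lie from +16.9 kcal/mol to +18.9 kcal/mol; this step's own correction lies under that range. To estimate the reaction energy in free energy of a further step of this class, add 17.9 kcal/mol to its electronic reaction energy and allow a margin of 1.0 kcal/mol (how far that range reaches from its median: at least four in five of the counted steps stay within that margin); both margins are on the correction between the two kinds of energy, neither on the level's own error. This step by the count of molecules: -13.9 kcal/mol, against -15.3 kcal/mol from the calculation, a gap of 1.4 kcal/mol, inside the count's margin of 2.1 kcal/mol. The class's rule on this step: -32.0 kcal/mol plus 17.9 kcal/mol gives -14.1 kcal/mol, which lies 1.2 kcal/mol from the computed -15.3 kcal/mol, outside the class's margin of 1.0 kcal/mol; on this step the class's rule is the closer of the two.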